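`[Cl:9][C:4][Cl:3].CC(C)(c1c(F)c(F)c(F)c(F)c1F)[C:6]#[CH:5]`

Notes on this one, reacting atoms up front. C4 is the carbene carbon: it carries two chlorines, Cl3 and Cl9, and nothing else, and it holds no hydrogen. The alkyne is terminal. C5 is its CH end, with one hydrogen as its only substituent. C6 is the internal end, and its substituent is a quaternary carbon with two methyl groups and a pentafluorophenyl ring on it. That carbon stands between the triple bond and the ring, so the ring is attached to C6 through it. All five free ring positions bear fluorine, which puts a fluorine on each of the two ring carbons next to the point of attachment. The two ends of the triple bond therefore differ: a hydrogen on one, a quaternary carbon on the other. The partners are the carbene `Cl[C]Cl` and the alkyne `C#CC(C)(C)c1c(F)c(F)c(F)c(F)c1F`, and the step as drawn is `[Cl:9][C:4][Cl:3].CC(C)(c1c(F)c(F)c(F)c(F)c1F)[C:6]#[CH:5]>>CC(C)(c1c(F)c(F)c(F)c(F)c1F)[C:6]1=[CH:5][C@:4]1([Cl:9])[Cl:3]`. As drawn, from left to right, this step is an addition of a singlet carbene to an alkyne (a cyclopropene forms). Two bonds form, C4-C5 and C4-C6, and both new bonds run to the same carbon, C4. Nothing breaks in the drawing. C5-C6 is a triple bond in the alkyne and a double bond in the product. What is new in the product is a three-membered carbon ring with a double bond in it. C4 now bears both chlorines and two ring bonds, C5 still bears its hydrogen, and C6 still bears the carbon with the methyl groups and the fluorinated ring. Both barriers are electronic energies in the gas phase, counted from the complex of the two partners, on geometries from B3LYP-D3(BJ)/def2-SVP. At B3LYP-D3(BJ)/def2-SVP the saddle point lies 4.7 kcal/mol below the separated molecules and above the complex to which they first bind, 7.9 kcal/mol below them: the barriers here count from that complex. Keep basis-set superposition in mind: with a double-zeta basis, partners that sit close use each other's basis functions, so the complex and the saddle point both come out a few kcal/mol too low relative to the separated molecules. This step's barrier is 3.2 kcal/mol at B3LYP-D3(BJ)/def2-SVP and 4.0 kcal/mol at B3LYP-D3(BJ)/def2-TZVP: it moves by +0.8 kcal/mol. Among the 111 steps of its class computed alike the median move is +0.6 kcal/mol; between 0.0 kcal/mol and +1.1 kcal/mol lie eight of ten: this step lies inside that span. Add the class's median to a barrier at B3LYP-D3(BJ)/def2-SVP: in eight of ten or more of these steps the sum lay within 0.6 kcal/mol of the barrier at B3LYP-D3(BJ)/def2-TZVP; on a next step of the class allow for as much. For this step the sum is 3.8 kcal/mol and the barrier at B3LYP-D3(BJ)/def2-TZVP 4.0 kcal/mol: 0.2 kcal/mol apart, within the allowance; with nothing added the two barriers lie 0.8 kcal/mol apart; this step is itself among the 111 steps counted.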